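In `C[S:3]C(F)(F)F.CC(C)[C:2](=[O:6])[O:9][OH:4]>>C[S@@:3](C(F)(F)F)=[O:4].CC(C)[C:2]([OH:6])=[O:9]`, S3 carries a methyl group and a trifluoromethyl group, and no further atom is bonded to it. C2 carries an isopropyl group, a double bond to O6 and a single bond to O9, and O9 is joined through O4 to H4.

The step drawn here, read from left to right, is an oxidation of a sulfide or thiophene at sulfur by a peracid.

What does each molecule bring to the reaction? The first is a sulfide: a neutral sulfur joined by two single bonds to carbon, with all three fluorines on one of these carbons. The second is the peracid, with a chain that runs from C2 through O9 and O4 to H4, and with O6 as the carbonyl oxygen on C2. No atom in either reactant bears a formal charge.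

Which oxygen ends up on sulfur? It is O4, the peroxide oxygen that bears H4. S3-O4 forms, and O4-O9 breaks, so the oxygen-oxygen link of the peracid is lost.

Where does H4 end up? O4-H4 breaks and H4-O6 forms. The hydrogen stays within the same molecule, now on the oxygen that was the carbonyl oxygen of the peracid.

What happens at C2? It stays bonded to both of its oxygens, and these two exchange their roles: O9-C2 rises to a double bond, and C2-O6 drops to a single bond. The isopropyl group takes no part in any of these changes.

What is new in the products? S3 now bears three substituents, O4 among them, and is drawn with one defined configuration, as a sulfoxide. The peracid has become the carboxylic acid with the same isopropyl group.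

Both barriers count from the separated molecules, at B3LYP-D3(BJ)/def2-SVP, with geometries and harmonic frequencies of that level, as ideal gases at 298.15 K and 1 atm each; in this class two molecules meet at the saddle point.

A Gibbs free energy of activation adds to the electronic barrier the changes in zero-point energy, thermal enthalpy and, times minus the temperature, entropy.

A correction of +10.4 kcal/mol leads from 13.0 kcal/mol in electronic energy to 23.4 kcal/mol in free energy.

By itself the entropy term is +11.0 kcal/mol: two molecules that moved freely are one unit at the saddle point, and that motion is now vibration.

69 reactions counted for the class: a median correction of +10.5 kcal/mol, four in five between +9.8 kcal/mol and +11.9 kcal/mol; here it lies inside that range.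

A margin of 1.4 kcal/mol around the electronic barrier plus 10.5 kcal/mol took in at least four in five of these reactions: keep it for a further reaction.

Here: 23.5 kcal/mol by the sum, 23.4 kcal/mol by the calculation: 0.1 kcal/mol apart, inside the margin.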